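I start with what is drawn. The reactant is `O=CC1CC1`, with labels `C1[CH2:3][CH:9]1[CH:7]=[O:5]`. A three-membered carbon ring carries an aldehyde group. The carbonyl carbon C7 sits on ring carbon C9. C7 bears the hydrogen H7 and the oxygen O5. The neighbouring ring carbon C3 bears the hydrogen H3. The third ring carbon is a methylene and takes no part.

Now the products: `[CH:9]1=[CH:3]C1`, `[H][H]` and `[C-:7]#[O+:5]`. I list what must happen. H7-H3 forms. C7-H7 breaks. C3-H3 breaks. C7-C9 breaks. C9-C3 rises to a double bond inside the ring, and C7-O5 rises to a triple bond. Five of the six named atoms make a ring at the saddle point: H7, C7, C9, C3, H3. O5 hangs outside it, on C7.

What would one expect from this alone? The forecaster reasoned that two strong bonds to hydrogen and a carbon-carbon bond would all have to loosen at once. It reasoned that the two hydrogens would have to be forced within bonding distance while C7 reorganises toward carbon monoxide. The barrier should therefore be very large. The forecaster argued that a double bond inside a three-membered ring would be costly, so the step should be strongly uphill. It expected the release of carbon monoxide to offset this only in part. From that the forecaster inferred that the transition state would be late. On the sequence, the forecaster pictured the hydrogen pair going ahead. It expected H7-H3 to be largely made while the two bonds to hydrogen stretch, and it expected C7-C9 to lengthen sharply only afterwards. The path would then run in two stages through a single saddle point.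

Now I walk the path. I fix my conventions. For energies, unless something else is named, an energy here is an electronic energy at B3LYP-D3(BJ)/def2-SVP in the gas phase, and a barrier is counted from the minimum at the reactant end of the path. For the bonds, the bond orders are of Wiberg's kind, in the IAO basis and the charges are IAO charges.

I go straight to the region of the top and look at all four changing bonds side by side. The calculation finds that at 51% of the stretch of the path in which the bonds change the electronic energy at B3LYP-D3(BJ)/def2-SVP in the gas phase is 93.5 kcal/mol above the minimum at the reactant end of the path, with H7-H3 at 0.87 Å (bond order 0.66), C7-H7 at 1.82 Å (0.21), C3-H3 at 1.65 Å (0.27), C7-C9 at 2.04 Å (0.41). I note where the hydrogens stand relative to each other and to their carbons. I note C7-C9 as well.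

Where exactly is the summit? In the calculation, the transition state comes at 53% of the stretch of the path in which the bonds change. On its character: the blind forecast that the transition state would be late holds: judged by how far the bond changes have come, the transition state is late.

How high is it? The climb comes out as a 93.6 kcal/mol barrier in electronic energy above the minimum at the reactant end of the path at B3LYP-D3(BJ)/def2-SVP in the gas phase. A single-point energy on the same geometry yields a 95.7 kcal/mol barrier in electronic energy above the minimum at the reactant end of the path at ωB97M-V/def2-TZVP//B3LYP-D3(BJ)/def2-SVP in the gas phase. Against that first height, the blind forecast of 82.0 kcal/mol for the barrier in electronic energy above the minimum at the reactant end of the path at B3LYP-D3(BJ)/def2-SVP in the gas phase came out 11.6 kcal/mol too low.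

Next, the sequence of the bond changes. I take the two bonds at issue. For the hydrogen pair, H7-H3 is half changed at 42% of the stretch of the path in which the bonds change. For the carbon-carbon bond, C7-C9 is half changed at 42% of that stretch. The blind forecast that H7-H3 would change before C7-C9 along the path stays open: the calculation does not settle it.

And the number of stages? The forecast that the path would run in two stages does not hold: the path runs in one stage.

One thing at the summit I can write down about C7 and its two departing partners: C7-H7 is further along than C7-C9 at the transition state.

I finish at the product end. I want to see the dihydrogen, the distances from it to C7 and C3, and what remains between C7 and C9. There, at 98% of the stretch of the path in which the bonds change the electronic energy at B3LYP-D3(BJ)/def2-SVP in the gas phase is 82.4 kcal/mol above the minimum at the reactant end of the path, with H7-H3 at 0.77 Å (bond order 0.95), C7-H7 at 2.28 Å (0.03), C3-H3 at 2.31 Å (0.02), C7-C9 at 2.33 Å (0.12).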